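A: Here is the step as drawn: `FC(F)(F)[C:4]1=[CH:3][C@H:7](c2ccoc2)[O:9]1>>FC(F)(F)[C:4](/[CH:3]=[CH:7]/c1ccoc1)=[O:9]`.

A: O9-C7 is the bond that breaks. C4-C3 drops to a single bond, while O9-C4 and C3-C7 each rise to a double bond. The trifluoromethyl group stands on C4 and the furan ring on C7.

B: So the reactant carries a four-membered ring, and the product carries none. What do you call the step?

A: As drawn, from left to right, this step is a four-electron ring opening of a 2H-oxete.

B: How high is the saddle point on the way there? And when somebody quotes "the barrier", which number do they mean? One saddle point can carry several.

A: Then let us fix the convention. What follows is electronic energy at ωB97M-V/def2-TZVP on geometries from B3LYP-D3(BJ)/def2-SVP in the gas phase, with each barrier counted from the reactant at its lowest located minimum, wherever nothing else is named.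

B: Start with the bare energy.

A: The ring opening has a barrier of 18.5 kcal/mol in electronic energy above the reactant at its lowest located minimum at ωB97M-V/def2-TZVP//B3LYP-D3(BJ)/def2-SVP in the gas phase.

B: Now go up the ladder of energies, one kind at a time. What comes with the zero-point term?

A: With that term included, the step has a barrier of 17.2 kcal/mol in electronic energy with zero-point energy above the reactant at its lowest located minimum at ωB97M-V/def2-TZVP//B3LYP-D3(BJ)/def2-SVP in the gas phase.

B: And the next rung? Say what the quantity is.

A: The enthalpy of activation is the difference in enthalpy between the saddle point and the reactant, which adds the thermal energy and the pressure-volume term to the electronic and zero-point energy. For this ring opening we have a barrier of 17.1 kcal/mol in enthalpy above the reactant at its lowest located minimum at ωB97M-V/def2-TZVP//B3LYP-D3(BJ)/def2-SVP in the gas phase.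

B: Free energy next, with the standard state spelled out.

A: The harmonic treatment gives a barrier of 17.6 kcal/mol in free energy (harmonic, 1 atm) above the reactant at its lowest located minimum at ωB97M-V/def2-TZVP//B3LYP-D3(BJ)/def2-SVP in the gas phase. The other standard state gives a barrier of 17.6 kcal/mol in free energy (harmonic, 1 M) above the reactant at its lowest located minimum at ωB97M-V/def2-TZVP//B3LYP-D3(BJ)/def2-SVP in the gas phase.

B: And when the low modes are handled differently?

A: Grimme's treatment gives a barrier of 17.3 kcal/mol in free energy (low modes after Grimme, 1 atm) above the reactant at its lowest located minimum at ωB97M-V/def2-TZVP//B3LYP-D3(BJ)/def2-SVP in the gas phase. Its other standard state gives a barrier of 17.3 kcal/mol in free energy (low modes after Grimme, 1 M) above the reactant at its lowest located minimum at ωB97M-V/def2-TZVP//B3LYP-D3(BJ)/def2-SVP in the gas phase.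

B: What do the same swaps do at the level that produced the geometries?

A: For zero-point energy, the barrier, counted from the reactant at its lowest located minimum, falls by 1.3 kcal/mol when electronic energy with zero-point energy takes the place of electronic energy at B3LYP-D3(BJ)/def2-SVP in the gas phase. For enthalpy, the barrier, counted from the reactant at its lowest located minimum, falls by 1.4 kcal/mol when enthalpy takes the place of electronic energy at B3LYP-D3(BJ)/def2-SVP in the gas phase. In the harmonic case, the barrier, counted from the reactant at its lowest located minimum, moves by 0.9 kcal/mol when free energy (harmonic, 1 atm) takes the place of electronic energy at B3LYP-D3(BJ)/def2-SVP in the gas phase: the two values count as about the same. With Grimme's low modes, the barrier, counted from the reactant at its lowest located minimum, falls by 1.2 kcal/mol when free energy (low modes after Grimme, 1 atm) takes the place of electronic energy at B3LYP-D3(BJ)/def2-SVP in the gas phase.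

B: One molecule goes in. Where does the count begin?

A: All of these count from the reactant at its lowest located minimum. The minimum at the reactant end of the path is a starting point of its own, and from there the step has a barrier of 18.5 kcal/mol in electronic energy above the minimum at the reactant end of the path at ωB97M-V/def2-TZVP//B3LYP-D3(BJ)/def2-SVP in the gas phase.

B: Where does the step lead?

A: The ring is gone, C4 bears O9 as a carbonyl oxygen, and C3-C7 is the alkene of the chain.

A: The opening has a -28.6 kcal/mol reaction energy in electronic energy between the minima at the two ends of the path at ωB97M-V/def2-TZVP//B3LYP-D3(BJ)/def2-SVP in the gas phase.

A: The geometry level has a -34.6 kcal/mol reaction energy in electronic energy between the minima at the two ends of the path at B3LYP-D3(BJ)/def2-SVP in the gas phase.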